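The drawing comes first: `CNC(=O)[C@H:1]([CH3:7])[O:2][C:6](SC)=[S:3]>>CNC(=O)[CH:1]=[CH2:7].CS[C:6](=[O:2])[SH:3]`. Next to the reacting atoms stand two groups: the methylamide carbonyl group on C1 and the methylthio group on C6.

As drawn, from left to right, this step is a Chugaev elimination.

The left side holds one molecule, `CNC(=O)[C@H:1]([CH3:7])[O:2][C:6](=[S:3])SC`, a xanthate ester whose oxygen O2 links the stereocentre C1 to the thiocarbonyl carbon C6. C7 is the methyl carbon on C1, H7 is one of its three hydrogens, and S3 is the sulfur double-bonded to C6. The right side holds two molecules. One is `[CH2:7]=[CH:1]C(=O)NC`, an amide with a terminal alkene, in which the carbonyl group stands directly on C1 and the stereocentre is lost. The other is `CS[C:6](=[O:2])[SH:3]`, with O2 now a carbonyl oxygen on C6 and the former H7 sitting on S3.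

The one new bond is H7-S3. H7-C7 breaks, which takes H7 off the methyl carbon, and C1-O2 breaks, which parts the two product molecules. C7-C1 rises to a double bond, O2-C6 rises to a double bond, and C6-S3 drops to a single bond. C7 starts as a methyl end and finishes as a methylene end. The reacting atoms C1, O2, C6, S3, H7 and C7 form a ring of six atoms at the transition state.

The class is one in which one molecule becomes two; a reaction energy here is the product side's energy less the reactant side's, taken between the separate, relaxed molecules of the two sides; everything here is at B3LYP-D3(BJ)/def2-SVP in the gas phase, the geometries and harmonic frequencies too; 298.15 K, every species an ideal gas at 1 atm. In electronic energy the reaction energy is 17.1 kcal/mol, in free energy -0.6 kcal/mol: this step's correction comes to -17.7 kcal/mol. By itself the entropy term is -13.7 kcal/mol: each of the two products has translation and rotation of its own, where the one reactant had a single share; zero-point energy and thermal enthalpy make up the other -4.0 kcal/mol of the correction. Leaving the class aside and counting all 8,144 computed steps in which one molecule becomes two, none larger than 24 non-hydrogen atoms, around a median of -15.1 kcal/mol, four in five of the corrections lie from -17.1 kcal/mol to -13.3 kcal/mol; a step of an unknown class can go by this: take 15.1 kcal/mol off its electronic reaction energy, give or take 2.0 kcal/mol. That margin comes from the steps counted, most of which lose a small molecule, and does not hold for every class: many steps that split a molecule take off about 18 kcal/mol. In this class by itself 152 steps are counted: a median correction of -18.1 kcal/mol, with four in five from -19.3 kcal/mol to -17.2 kcal/mol; this step lies inside that range. The finer rule puts the reaction energy in free energy of a further step of the class at its electronic reaction energy less 18.1 kcal/mol, margin 1.2 kcal/mol, that range's farthest reach from its median; it is the correction's spread that the margin measures: how accurate the reaction energy is at this level is another matter. Worked on this step, the rule by the count of molecules gives 2.0 kcal/mol; computed: -0.6 kcal/mol; 2.6 kcal/mol apart, outside the count's margin of 2.0 kcal/mol. By the class's rule the estimate is 17.1 kcal/mol less 18.1 kcal/mol, or -1.0 kcal/mol: a gap of 0.4 kcal/mol to the computed -0.6 kcal/mol, inside that rule's margin of 1.2 kcal/mol; of the two the class's rule lands nearer.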